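`CC(=O)O[C@H:4]1[S:2][CH:9]=[C:1]1C>>CC(=O)O/[CH:4]=[C:1](\C)[CH:9]=[S:2]`

`CC(C)O[C@@H:4]1[C:1](C)=[CH:9][S:2]1>>CC(C)O/[CH:4]=[C:1](\C)[CH:9]=[S:2]`

Each of the two reactions drawn here, read from left to right, is a four-electron ring opening of a 2H-thiete.

Both reactants share one skeleton: a four-membered ring of C4, S2, C9 and C1, with a double bond between C9 and C1 and a methyl group on C1. C4 is the saturated ring carbon, bonded to S2 and C1, and it bears one hydrogen and an oxygen-linked group. In the acetoxy member and the isopropoxy member alike, S2-C4 breaks and the ring opens. In the same step, S2-C9 rises to a double bond, C1-C4 rises to a double bond, and C9-C1 drops to a single bond. No bond forms between atoms that were apart in the reactant. The one group that is changed sits on C4, an atom that loses a bond: an acetoxy group in the acetoxy member, an isopropoxy group in the isopropoxy member. Each product is an open chain in which S2 is doubly bonded to C9, C9 is joined to the methyl-bearing C1, and C1 is doubly bonded to C4, which retains its group.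

The numbers compared are barriers at B3LYP-D3(BJ)/def2-SVP in the gas phase; each structure is optimised at B3LYP-D3(BJ)/def2-SVP, and the harmonic frequencies are computed on it at the same level; for either member a barrier is the height above the reactant at its lowest located minimum; which barrier is the lower is said only for gaps over 1.0 kcal/mol; a zero-point-corrected energy holds the electronic energy and the zero-point energy of the harmonic vibrations.

The acetoxy member's barrier stands at 15.5 kcal/mol and the isopropoxy member's at 8.8 kcal/mol in electronic energy; the gap is 6.7 kcal/mol, and the lower barrier is the isopropoxy member's.

The barriers in the zero-point-corrected energy are 14.7 kcal/mol for the acetoxy member and 8.2 kcal/mol for the isopropoxy member, a gap of 6.5 kcal/mol with the isopropoxy member as the lower.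

From electronic energy to the zero-point-corrected energy the acetoxy member's barrier moves by -0.8 kcal/mol and the isopropoxy member's by -0.6 kcal/mol; the gap, the isopropoxy member's barrier less the acetoxy member's, goes from -6.7 kcal/mol to -6.5 kcal/mol: a move of 0.2 kcal/mol.

Over 54 counted pairs, made of 45 reactions of this class, by size, the median move is 0.9 kcal/mol for a barrier and 0.1 kcal/mol for a gap, and eight gaps of ten move by 0.4 kcal/mol or less; 37 of the pairs have a gap that is called in electronic energy: in the zero-point-corrected energy the order is kept in 37 of these, turned round in none and too close to call in none; this pair is among those counted.

Should a further pair of this class come up, take the gap in electronic energy as the estimate of the gap in the zero-point-corrected energy, usually to within 0.4 kcal/mol; a barrier by itself moves by 0.9 kcal/mol in the median, at least twice as far as a gap (0.1 kcal/mol); none of these numbers says how accurate the harmonic treatment is.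

With 0.2 kcal/mol, the move of this pair's gap lies within the allowance of 0.4 kcal/mol; the order of the two holds, with the isopropoxy member the lower in electronic energy as in the zero-point-corrected energy.

How often such an estimate holds was counted on some computed cases of the class; for further cases it may hold less often.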